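Which bonds have to break and which have to change in `C[N:1]1[C:7](=[O:2])[C:5](=O)[C:8](Cl)=[C:4]1c1cc(F)cc(F)c1>>C/[N:1]=[C:4](\c1cc(F)cc(F)c1)[C:8](Cl)=[C:5]=O.[C-:7]#[O+:2]`, and what stands on each side?

N1-C7 and C7-C5 are the two bonds that break, and both of them end at C7. As drawn, from left to right, this step is a loss of carbon monoxide from a pyrrole-2,3-dione to an imidoylketene.

Start with the left side. The reactant is a single molecule built on a five-membered ring of one nitrogen and four carbons. N1 carries a methyl group and is bonded to C7 and C4 in the ring. C7 is a carbonyl carbon, double-bonded to O2, and its other carbon neighbour, C5, is a carbonyl carbon as well. C5 is bonded to C8, which carries a chlorine atom. C8 is double-bonded to C4, and C4 carries a phenyl ring with a fluorine at each meta position.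

On the right stand two molecules. One is carbon monoxide, made up of C7 and O2 alone: C7-O2 becomes a triple bond, drawn with a formal negative charge on C7 and a formal positive charge on O2. The other is an open chain. In it, N1-C4 rises to a double bond, C8-C4 drops to a single bond, and C5-C8 rises to a double bond. C5 now has a double bond to each of its two neighbours, C8 and its oxygen, and that is the ketene unit. No new bond joins two atoms that were apart on the left side.

By reaction energy is meant the difference between the separate, relaxed molecules of the two sides; one set of geometries, optimised at B3LYP-D3(BJ)/def2-SVP, serves both levels; the comparison is of electronic energies in the gas phase. From B3LYP/def2-SVP to B3LYP-D3(BJ)/def2-SVP this step's reaction energy goes from 41.8 kcal/mol to 45.9 kcal/mol: a shift of +4.1 kcal/mol. Over 226 counted steps of this class, the same change of level shifts the reaction energy by +3.9 kcal/mol in the median, by +3.4 kcal/mol to +4.2 kcal/mol in eight of ten; this step is among those counted and lies inside that span. On a further step of the class, the class's rule gives its reaction energy at B3LYP-D3(BJ)/def2-SVP as the one at B3LYP/def2-SVP plus 3.9 kcal/mol, with a margin of 0.5 kcal/mol (how far the span above reaches from its median); the margin is on the shift between the two levels alone, not on how accurate either level is. On this step: 41.8 kcal/mol plus 3.9 kcal/mol gives 45.7 kcal/mol; at B3LYP-D3(BJ)/def2-SVP the calculation gives 45.9 kcal/mol, 0.2 kcal/mol away, inside the margin. On the same geometries the more reliable ωB97M-V/def2-TZVP gives this step a reaction energy of +35.3 kcal/mol.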